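The bonds that have to break in `CC[O:5][C@:4]1(CC2CCCC2)[N:3]=[N:2]1>>CC[O:5][C:4]CC1CCCC1.[N:3]#[N:2]` are C4-N3 and C4-N2, and no new bond is drawn on the right-hand side. The step drawn here, read from left to right, is a loss of dinitrogen from a diazirine to a carbene. On the left, C4, N3 and N2 make up a three-membered ring, with N3 and N2 joined by a double bond. C4 carries the ethoxy group through O5 and, as its other substituent, a methylene group attached to a cyclopentane ring. On the right, N3 and N2 stand apart as a molecule of their own, drawn with a triple bond, and C4 is bonded to two neighbours, O5 and the methylene carbon. Both substituents stay on C4 from one side of the drawing to the other.

Two questions are open for this one saddle point. How high does it lie above the ring compound, and how far does that number differ from one level of theory to another? And what separates the two sides of the step in energy at each of these levels?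

The saddle point and the minima on both sides were optimised at B3LYP-D3(BJ)/def2-SVP in the gas phase, and every other level here is a single-point calculation on those structures. The level is B3LYP-D3(BJ)/def2-SVP in the gas phase, the energies are given in electronic energy and a barrier is counted from the reactant at its lowest located minimum, unless something else is named. The geometry's own level gives a barrier of 27.1 kcal/mol above the reactant at its lowest located minimum, in electronic energy at B3LYP-D3(BJ)/def2-SVP in the gas phase. The first single point yields a barrier of 25.9 kcal/mol above the reactant at its lowest located minimum, in electronic energy at B3LYP/6-31G(d)//B3LYP-D3(BJ)/def2-SVP in the gas phase. The second, on the same structures, yields a barrier of 30.4 kcal/mol above the reactant at its lowest located minimum, in electronic energy at ωB97X-D/6-311+G(d,p)//B3LYP-D3(BJ)/def2-SVP in the gas phase.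

Now the two sides of the step. The calculation at the geometry's own level arrives at a 4.4 kcal/mol reaction energy between the separate, relaxed molecules of the two sides, in electronic energy at B3LYP-D3(BJ)/def2-SVP in the gas phase. The first single point comes with a 0.9 kcal/mol reaction energy between the separate, relaxed molecules of the two sides, in electronic energy at B3LYP/6-31G(d)//B3LYP-D3(BJ)/def2-SVP in the gas phase. The second comes with a 1.2 kcal/mol reaction energy between the separate, relaxed molecules of the two sides, in electronic energy at ωB97X-D/6-311+G(d,p)//B3LYP-D3(BJ)/def2-SVP in the gas phase.

The last matter is the saddle point again, with each single point set beside the level that supplied the structures. With B3LYP-D3(BJ)/def2-SVP as the reference, B3LYP/6-31G(d)//B3LYP-D3(BJ)/def2-SVP gives a barrier, counted from the reactant at its lowest located minimum, that is 1.2 kcal/mol lower, in electronic energy in the gas phase. In the same way, with B3LYP-D3(BJ)/def2-SVP as the reference, ωB97X-D/6-311+G(d,p)//B3LYP-D3(BJ)/def2-SVP gives a barrier, counted from the reactant at its lowest located minimum, that is 3.3 kcal/mol higher, in electronic energy in the gas phase. Outside that comparison, ωB97M-V/def2-TZVP, which benchmarks usually find more accurate, gives this step a reaction energy of -2.1 kcal/mol on the same geometries. In electronic energy the step is therefore downhill, not uphill.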